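Start on the left side of `c1c(C(F)(F)F)ccc(/C(O)=C(\C#N)C(N(C[CH:9]=[CH2:6])c2c(C)cc(c[c:3]2)C#N)=O)c1>>c1c(ccc(/C(=C(/C(=O)N2c3[c:3](cc(C#N)cc3C)[C@@H:9]([CH2:6])C2)C#N)O)c1)C(F)(F)F`. C3 is the ring carbon with the open valence, and it sits next to the ring carbon that bears the nitrogen. That nitrogen carries an allyl group, with C9 as the inner alkene carbon and C6 as the terminal methylene, and it also carries an acyl chain. A methyl group stands on the other ring carbon beside the nitrogen, and a cyano group stands on the ring two carbons away from C3.

The step is an attack of an aryl radical on an allyl group that makes a five-membered ring.

The new bond is C9-C3, and C6-C9 becomes single. On the right, C6 is the methylene carbon with the open valence, hanging from C9.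

The forecaster reasoned that the aryl radical would be highly reactive, with its unpaired electron in an in-plane orbital of strong s character. It argued that gaining a strong bond from aryl carbon to alkyl carbon for the price of an alkene pi bond would be strongly exergonic. The forecaster expected an early transition state with a long forming bond. It judged that the short tether would exact some cost, with the alkene leaning over the ring plane. The forecaster assumed that freezing a few rotors would add to the barrier in free energy.

The transition state has C9-C3 at 2.28 Å at the saddle, against C9-C3 measuring 1.52 Å at the path's end. The blind forecast of 2.32 Å for C9-C3 at the saddle lay 0.04 Å too long. The alkene bond comes with C6-C9 of length 1.32 Å in the path's first minimum, C6-C9 measuring 1.35 Å in the transition state and C6-C9 measuring 1.48 Å at the product end.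

On to the energies: gas-phase free energy (298 K and 1 atm, Grimme's treatment of low modes) is meant, counted from the reactant-side minimum. The coordinates and energies are those of OrbMol v2, a neural network potential. The calculation arrives at a barrier that comes to 6.4 kcal/mol. The blind guess of 7.0 kcal/mol for the barrier was 0.6 kcal/mol too high. Last comes a reaction energy of -29.5 kcal/mol between the minima at either end. The barrier comes from one starting conformer. The potential stands in for ωB97M-V in def2-TZVPD.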